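I start with what the forecaster could see: the structures, the bonds that change, the level, the medium and what was asked. It saw no number of the calculation. I take the same view of the drawing. The reaction is `COC[NH2+:9][BH3-:4].C[C@H](OC(F)(F)F)[CH:6]=[O:3]>>COC[NH:9][BH2:4].C[C@H](OC(F)(F)F)[CH2:6][OH:3]`. As drawn, from left to right, this step is a transfer of two hydrogens from an amine borane to a carbonyl group. Partner A is `[BH3-:4][NH2+:9]COC`, which bears H9, B4, H4 and N9, and partner B is `C[C@@H]([CH:6]=[O:3])OC(F)(F)F`, which bears O3 and C6.

I read partner A now. N9 carries a formal positive charge and B4 a formal negative charge. N9 holds H9, B4 holds H4, and the two heavy atoms are bonded to each other. N9 also bears the methoxymethyl arm. I read partner B next. C6 and O3 make up the carbonyl group. The carbon beside C6 is a stereocentre with a methyl group and a trifluoromethoxy group. No bond changes at that stereocentre. I fix the bookkeeping: H9-N9 and B4-H4 break, while H9-O3 and H4-C6 form. C6-O3 drops to a single bond. H9 ends on O3 and H4 ends on C6.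

Now the forecaster's route. The forecaster reasoned that H4 on boron would carry negative charge and seek C6. It reasoned that H9 on nitrogen would carry positive charge and seek O3. The two transfers should then assist each other. The forecaster argued that the trifluoromethoxy group would pull density from the carbonyl and make C6 a better hydride acceptor. It thought the methoxymethyl arm would make H4 somewhat more available and H9 slightly more acidic. The forecaster concluded that both effects should ease the barrier, and it guessed one figure for the barrier above the complex of the two partners. The forecaster pictured B4-H4 stretched but unbroken and H4-C6 partly formed at the transition state. From that picture it guessed one length for each of those two bonds. It expected the transition state to sit in the middle of the path, neither clearly early nor late.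

I turn to the calculation now and take one question at a time. The opening question is energy, and I fix the convention before any figure: unless the sentence names something else, read every energy as electronic energy at ωB97M-V/def2-TZVP on geometries from B3LYP-D3(BJ)/def2-SVP in the gas phase and every barrier as measured from the complex of the two partners. I begin with the two ends of the path. Between them the calculation places a reaction energy of -20.9 kcal/mol at ωB97M-V/def2-TZVP//B3LYP-D3(BJ)/def2-SVP in the gas phase, in electronic energy, between the minima at the two ends of the path. Now the climb itself. How high is it? The computed answer is a barrier of 10.0 kcal/mol at ωB97M-V/def2-TZVP//B3LYP-D3(BJ)/def2-SVP in the gas phase, in electronic energy, above the complex of the two partners. The blind forecast of 22.0 kcal/mol for the barrier in electronic energy above the complex of the two partners at ωB97M-V/def2-TZVP//B3LYP-D3(BJ)/def2-SVP in the gas phase lies 12.0 kcal/mol over the calculated value.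

I go into the geometry, starting at boron. For the bond that gives up H4, I take B4-H4 measuring 1.23 Å at the reactant end of the path and then B4-H4 measuring 1.37 Å at the transition state. The forecast of 1.38 Å for B4-H4 is 0.01 Å longer than the calculated value and counts as a hit. I move to the receiving carbon. There the optimised structures have H4-C6 measuring 1.11 Å at the product end of the path and H4-C6 measuring 1.38 Å at the transition state. The forecast of 1.50 Å for H4-C6 is 0.12 Å longer than the calculated value. The other hydrogen is still open. On the nitrogen side I note H9-N9 measuring 1.03 Å at the reactant end of the path and then H9-N9 measuring 1.11 Å at the transition state. On the oxygen side I note H9-O3 measuring 1.43 Å and then H9-O3 measuring 0.97 Å at the product end of the path.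

What does reaching this geometry cost each partner? The electronic distortion energy of partner A at B3LYP-D3(BJ)/def2-SVP in the gas phase, 17.0 kcal/mol, is larger than that of partner B, 13.9 kcal/mol. Set against this stands an electronic interaction energy of -36.3 kcal/mol between the two distorted partners at the transition state at B3LYP-D3(BJ)/def2-SVP in the gas phase.

Next I ask about the electrons. Which way does the flow run? Charges are IAO charges and bond orders are Wiberg bond orders in the IAO basis, at B3LYP-D3(BJ)/def2-SVP. The gap from the HOMO of partner A to the LUMO of partner B at B3LYP-D3(BJ)/def2-SVP, 5.9 eV, is smaller than the gap from the HOMO of partner B to the LUMO of partner A at B3LYP-D3(BJ)/def2-SVP, 8.1 eV. Across the two partners, I find that partner A has given up 0.30 e of charge at the transition state, and partner B has taken up 0.30 e of charge at the transition state. I check two atoms. For boron I have B4 with a charge of -0.35 e at the reactant end of the path and then B4 with a charge of -0.17 e at the transition state. For oxygen I have O3 with a charge of -0.41 e at the reactant end of the path and then O3 with a charge of -0.56 e at the transition state.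

Now the shape of the path. Along the path the bonds change in one stage. Two further bonds are worth a look. The carbonyl shows C6-O3 with a bond order of 1.39 at the transition state, and the link between boron and nitrogen shows B4-N9 with a bond order of 0.89.

I ask how far each of the four drawn bonds has come. Around H4, B4-H4 stands at 47% of its change in bond order, and H4-C6 stands at 44% of its change in bond order. B4-H4 and H4-C6 are about equally far along at the transition state. Around H9, H9-O3 stands at 25% of its change in bond order at the transition state, and H9-N9 stands at 24% of its change in bond order. H9-O3 and H9-N9 are about equally far along at the transition state. The four forming and breaking bonds have made 35% of their change in bond order on average at the transition state. The blind forecast that the transition state would be central does not hold: the saddle point is early.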